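`c1ccc([N+:9](=[CH2:5])[O-:8])cc1.Fc1ccccc1[C:2]#[CH:3]`

The one change sits on N9: a phenyl group in `[CH2:5]=[N+:9]([O-:8])c1ccccc1`, a (methoxycarbonyl)methyl group in `[CH2:5]=[N+:9]([O-:8])CC(=O)OC`. The first group joins N9 through a ring carbon, the second through a methylene carbon that carries the ester group. Each of these molecules meets the same partner, `C#Cc1ccccc1F`. For the phenyl member the step is drawn as `c1ccc([N+:9](=[CH2:5])[O-:8])cc1.Fc1ccccc1[C:2]#[CH:3]>>Fc1ccccc1[C:2]1=[CH:3][O:8][N:9](c2ccccc2)[CH2:5]1`. The (methoxycarbonyl)methyl member is drawn the same way, with its own group on N9, and ends as `COC(=O)CN1CC(c2ccccc2F)=CO1`.

Reading the labels, C5-C2 and O8-C3 are the two new bonds, and they close a five-membered ring of C2, C3, O8, N9 and C5. C5-N9 drops to a single bond, and the triple bond between C2 and C3 becomes a double bond. N9 itself takes on no new partner. The varied group therefore stands on an atom that forms no new bond, directly next to C5 and O8, which each form one.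

Two questions are open. How far does a swap at N9 reach into the barrier? And does it touch C5-C2 and O8-C3 alike, or one of them alone?

The barrier comes first. What follows is electronic energy at ωB97M-V/def2-TZVP on geometries from B3LYP-D3(BJ)/def2-SVP in the gas phase, with each barrier counted from the separated molecules, wherever nothing else is named. In the calculation, going from the phenyl member to the (methoxycarbonyl)methyl member raises the barrier in electronic energy above the separated molecules at ωB97M-V/def2-TZVP//B3LYP-D3(BJ)/def2-SVP in the gas phase by 1.5 kcal/mol, from 9.6 kcal/mol to 11.1 kcal/mol.

Now the saddle points, one member at a time. The bond orders are of Wiberg's kind, in the IAO basis, at B3LYP-D3(BJ)/def2-SVP. Which of O8-C3 and C5-C2 has come further with phenyl on N9? At the transition state of the phenyl member, O8-C3 and C5-C2 are about equally far along. And with the (methoxycarbonyl)methyl group on N9? At the transition state of the (methoxycarbonyl)methyl member, C5-C2 and O8-C3 are about equally far along.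

How do the two saddle points compare in bond lengths, in progress and in evenness? The two members are about the same in the C5-C2 distance, the O8-C3 distance, the mean share of their change in bond order that the two forming bonds have made and the synchronicity, all at the transition state. As for the position along the path, the transition state is early in both members.

Where does the step end? At the five-membered ring, and for the two products the reaction energy in electronic energy between the separate, relaxed molecules of the two sides at ωB97M-V/def2-TZVP//B3LYP-D3(BJ)/def2-SVP in the gas phase for the phenyl member, -54.9 kcal/mol, and that for the (methoxycarbonyl)methyl member, -55.1 kcal/mol, are about the same.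

The barriers can also be read from the method that produced the geometries: the barrier in electronic energy above the separated molecules at B3LYP-D3(BJ)/def2-SVP in the gas phase for the phenyl member, 4.4 kcal/mol, and that for the (methoxycarbonyl)methyl member, 4.8 kcal/mol, are about the same.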